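`N[CH:5]1C[N:8]=[N:1]C[C:6]1=O>>N[CH:5]1C[N:8]1[N:1]1C[C:6]1=O` Of the two nitrogen atoms of the azo group, whose charge changes most on the way to the transition state? The reactant `N[CH:5]1C[N:8]=[N:1]C[C:6]1=O` is a six-membered ring that holds an azo group, a ketone and a carbon bearing an amino group. The product `N[CH:5]1C[N:8]1[N:1]1C[C:6]1=O` has two three-membered rings joined through a nitrogen-nitrogen single bond. C5-N8 forms, C6-N1 forms and C5-C6 breaks.

Atom by atom, the IAO charge, at B3LYP-D3(BJ)/def2-SVP, in e at the reactant end of the path, then at the transition state, then at the product end: C5 -0.05, 0.00, 0.08; C6 0.35, 0.38, 0.45; N1 -0.10, -0.23, -0.15; N8 -0.10, -0.20, -0.21. N1 is the azo nitrogen that is linked through one methylene group to the carbonyl carbon, and in the calculation on the way to the transition state N1 has become more negative by 0.13 e: the largest such shift among the labelled atoms.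

Again reactant end, transition state, product end of the path: the Wiberg orders (IAO basis, at B3LYP-D3(BJ)/def2-SVP) of the bonds that change: C5-N8 0.01, 0.31, 0.90; C6-N1 0.03, 0.58, 1.16; C5-C6 0.94, 0.23, 0.01; N1-N8 1.97, 1.15, 0.99. C5-C6 joins the carbon that bears the amino group to the carbonyl carbon, and C5-N8 links that same amino-bearing carbon to the azo nitrogen one methylene group away from it; at the transition state C5-C6, which breaks, has gone through 76% of its change in bond order, the most among the bonds that form or break, and C5-N8, which forms, through 33%, the least. A synchronicity of 1 would mean that the bonds that form or break (C5-N8, C6-N1 and C5-C6) have all gone through the same share of their change in bond order at the transition state; it is 0.78, and the bonds that only change their order are not counted in it. C6-N1 is the ring bond of the product that ties the carbonyl carbon to its nitrogen neighbour in the three-membered lactam. The transition state has a single imaginary frequency of 674i cm-1; of the stretching of the three forming and breaking bonds in that mode C6-N1 makes up the largest share, 52%. Added up over the changing bonds that end at one atom, the Wiberg orders at the reactant end of the path, at the transition state and at the product end come to: N1 (C6-N1 and N1-N8): 2.00, 1.73, 2.15, lowest at the transition state. The reacting atoms C5, C6, N1 and N8 form a ring of four atoms at the transition state. For this exchange of the C5-C6 bond against two carbon-nitrogen bonds the computed path has a 98.1 kcal/mol barrier in electronic energy above the minimum at the reactant end of the path at ωB97M-V/def2-TZVP//B3LYP-D3(BJ)/def2-SVP in the gas phase.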